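The reactant side is one molecule, an allyl aryl ether: a benzene ring bears an allyloxy group, and on the neighbouring ring carbon sits a hydroxymethyl group.

`OC[c:4]1c[cH:10][cH:12][cH:9][c:6]1[O:3][CH2:7][CH:2]=[CH2:5]>>OC[C:4]1=C[CH:10]=[CH:12][C@@H:9]([CH2:5][CH:2]=[CH2:7])[C:6]1=[O:3]`

On the product side the allyl group hangs on a ring carbon beside a new carbonyl group, and the ring is drawn as a cyclohexadienone. In the list of changes, C9-C5 forms and O3-C7 breaks.

In e, and in the order reactant end of the path, transition state, product end, the labelled atoms bear these IAO charges, at B3LYP-D3(BJ)/def2-SVP: C9 -0.16, -0.15, -0.15; C6 0.18, 0.25, 0.36; O3 -0.37, -0.46, -0.43; C7 -0.04, -0.15, -0.28; C2 -0.14, -0.16, -0.12; C5 -0.28, -0.19, -0.22; C12 -0.14, -0.14, -0.11; C10 -0.14, -0.15, -0.16; C4 -0.03, -0.05, -0.06.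

C7 is the methylene carbon of the allyl group, bonded to the ether oxygen O3 on the reactant side and drawn as a terminal alkene carbon on the product side; the largest shift toward negative charge among the labelled atoms on the way to the transition state is C7's: 0.11 e.

By the transition state about half of the shift in charge on the labelled atoms has taken place.

Bond by bond, the Wiberg order (IAO basis, at B3LYP-D3(BJ)/def2-SVP) at the reactant end of the path, the transition state, the product end: C9-C5 0.00, 0.32, 0.91; O3-C7 0.92, 0.29, 0.01; C6-O3 1.00, 1.40, 1.76; C7-C2 1.02, 1.50, 1.96; C9-C6 1.39, 1.20, 0.97; C2-C5 1.97, 1.46, 1.04; C9-C12 1.44, 1.29, 1.03; C6-C4 1.36, 1.18, 1.06; C12-C10 1.43, 1.56, 1.80.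

O3-C7 is the ether bond between the oxygen and the allyl methylene, and C9-C5 joins the unsubstituted ring carbon next to the oxygen-bearing carbon to the alkene end of the allyl group. In the chair-shaped six-membered ring of the saddle point, at the transition state O3-C7, which breaks, has gone through 69% of its change in bond order, the most among the bonds that form or break, and C9-C5, which forms, through 34%, the least.

The synchronicity at the transition state is 0.66: it is counted only over the bonds that form or break (C9-C5 and O3-C7), not over those that only change their order, and 1 would mean that all of them have gone through the same share of their change in bond order.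

Two of the changing bonds end at C7, one to the oxygen O3 and one to the middle allyl carbon C2. Reactant end of the path, transition state, product end: in that order, the sum of the Wiberg orders of the changing bonds that end at one atom: C7 (O3-C7 and C7-C2): 1.94, 1.79, 1.97, the transition state's the lowest of the three.

For the passage of the allyl group from the ether oxygen to the ring carbon, the calculation gives a barrier of 38.2 kcal/mol in electronic energy above the reactant at its lowest located minimum at ωB97M-V/def2-TZVP//B3LYP-D3(BJ)/def2-SVP in the gas phase.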